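Begin at the reactant end of the path, before any bond has started to change: you have two separate molecules in front of you, `CSC=C=O` and `O=Cc1cccc(C(F)(F)F)c1`. Written out with labels on the reacting atoms, the whole step is `CS[CH:9]=[C:8]=O.FC(F)(F)c1cccc([CH:5]=[O:6])c1>>CS[C@H:9]1[C:8](=O)[O:6][C@@H:5]1c1cccc(C(F)(F)F)c1`. The step drawn here, read from left to right, is a [2+2] cycloaddition of a ketene with a carbonyl compound to a beta-lactone.

What are you looking at in the left-hand molecule? A chain of three atoms, C9, C8 and an oxygen, joined by two double bonds. C8 is the middle atom: it bears that oxygen and C9, and nothing else. C9 is the end carbon, and it carries one hydrogen and a methylthio group, so a sulfur sits directly on a reacting atom, with its methyl group one atom further out.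

And the right-hand molecule? It is an aldehyde. C5 is the carbonyl carbon, double-bonded to O6, and it carries one hydrogen and a benzene ring. That ring bears a trifluoromethyl group in the meta position, with one ring carbon between the carbon that holds C5 and the carbon that holds the trifluoromethyl group. O6 carries no further group.

What has to happen to get from these two molecules to the right-hand side? Two bonds form. C9-C5 is a new bond, carbon to carbon. C8-O6 is a new bond, carbon to oxygen. Nothing breaks outright. C9-C8 drops to a single bond, and C5-O6 drops to a single bond. The oxygen on C8 stays double-bonded to it.

Where does everything end up? The product `CS[C@H:9]1[C:8](=O)[O:6][C@@H:5]1c1cccc(C(F)(F)F)c1` contains a four-membered ring. Walk round it: C9 is bonded to C8, C8 to O6, O6 to C5, and C5 back to C9. C9 keeps its hydrogen and its methylthio group, and C5 keeps its hydrogen and its benzene ring, so these two groups stand on neighbouring ring carbons. Both of those carbons are drawn with a defined configuration. C8 now holds its carbonyl oxygen and O6, which makes an ester group within the ring.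

At B3LYP-D3(BJ)/def2-SVP in the gas phase: electronic energies, counted from the complex of the two partners; a bond's progress is the share made of its change in Wiberg bond order between the path's two ends. The step has a barrier of 18.8 kcal/mol and a reaction energy of -21.5 kcal/mol. The saddle point has C9-C5 at 2.68 Å (bond order 0.14) and C8-O6 at 1.70 Å (bond order 0.51). There the two forming bonds have come 31% of their way on the mean; in its class, 342 steps computed alike, the median is 34% and eight of ten lie between 29% and 41%: this step lies inside that span. Up to a reaction energy of -30.7 kcal/mol, their median, these steps make up the more downhill half, with saddle points at a median of 32%; the other half at 36%: 4 points apart, the more downhill half the less far along, but step by step the tie is weak (a correlation of +0.33 between reaction energy and progress; under +0.50): in this class the two halves do not part clearly; this step is of the less downhill half. Over 87 classes computed alike the classes' saddle points lie at a median of 27% in the most downhill third of the classes, by their median reaction energies (-107.9 kcal/mol to -31.5 kcal/mol), of 39% in the middle third and of 51% in the third at the uphill end (-9.5 kcal/mol to +39.7 kcal/mol); this step's class, at -30.7 kcal/mol, stands in the middle third; for related steps textbooks know this direction, the more downhill the earlier the saddle point, as the Hammond postulate. Eight of ten or more of the steps of this step's class keep within 7 points of its median; allow for as much on a next step of the class.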